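Which bonds have to be made, and which broken, on the way through `[F:9][C:5][F:2].CC(C)(c1cccc(C#N)c1)[C:8]#[CH:6]>>CC(C)(c1cccc(C#N)c1)[C:8]1=[CH:6][C@@:5]1([F:9])[F:2]`? The step drawn here, read from left to right, is an addition of a singlet carbene to an alkyne (a cyclopropene forms). Count with me: C5-C6 forms and C5-C8 forms, two new bonds, and both of them end on the same atom, C5. Does any bond break? None does in the structures as drawn. C6-C8 joins the same two carbons on both sides of the arrow, as a triple bond on the left and as a double bond on the right.

What is the smaller partner? It is `[F:9][C:5][F:2]`, a molecule of three atoms: C5 carries F9 and F2 and bears no hydrogen. And the other partner? It is `[CH:6]#[C:8]C(C)(C)c1cccc(C#N)c1`, a terminal alkyne, so look at its two ends. C6 is the end carbon and bears one hydrogen. C8 is the inner carbon, and it is attached to a quaternary carbon. That quaternary carbon bears two methyl groups and a benzene ring, and the ring carries a cyano group in the meta position. The cyano group lies outside the bonds that change.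

And what is new in the product, `CC(C)([C:8]1=[CH:6][C:5]1([F:9])[F:2])c1cccc(C#N)c1`? It has a three-membered ring made of C5, C6 and C8. C5 is now a ring carbon with both fluorines on it, C6 still has its hydrogen, and C8 still has the quaternary carbon.

Gas phase, electronic energies, barriers from the separated molecules; the geometries come from B3LYP-D3(BJ)/def2-SVP. 9.5 kcal/mol at M06-2X/def2-TZVP, 11.1 kcal/mol at ωB97M-V/def2-TZVP: this step's barrier moves by +1.6 kcal/mol between the two. For that change the class's median is +1.6 kcal/mol over 35 steps computed alike; eight of ten lie between +1.0 kcal/mol and +1.9 kcal/mol; this step lies inside that span. For a next step of this class computed alike: add the class's median to the barrier at M06-2X/def2-TZVP and allow for 0.6 kcal/mol: in eight of ten or more of these steps the sum lay that near the barrier at ωB97M-V/def2-TZVP. For this step the sum is 11.1 kcal/mol and the barrier at ωB97M-V/def2-TZVP 11.1 kcal/mol: 0.0 kcal/mol apart, within the allowance; taken as it is, the barrier at M06-2X/def2-TZVP misses that at ωB97M-V/def2-TZVP by 1.6 kcal/mol; this step is itself among the 35 steps counted.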